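`c1ccc([N-:7][N+:9]#[CH:8])cc1.Clc1cccc([C:5]#[N:1])c1`

We have two bonds to make, C8-N1 and N7-C5, and none that the drawing asks us to break, in `c1ccc([N-:7][N+:9]#[CH:8])cc1.Clc1cccc([C:5]#[N:1])c1>>Clc1cccc(-[c:5]2[n:7](-c3ccccc3)[n:9][cH:8][n:1]2)c1`. Let us read the left side slowly. N7 carries the phenyl group and the negative charge, N9 carries the positive charge, and C8 is the carbon with its hydrogen, joined to N9 by a triple bond. On the other partner, C5 is bonded to the chlorinated ring and joined to N1 by a triple bond. N7 keeps its phenyl group and C5 keeps its ring, so the new ring holds five atoms: C5, N1, C8, N9 and N7. As drawn, from left to right, this step is a 1,3-dipolar cycloaddition of a nitrile imine to a cyano group.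

How high does this step stand? And when we say "the barrier", which of several numbers do we mean? Each of them belongs to one and the same saddle point, so we had better fix our terms. Let us agree that what follows is electronic energy at ωB97M-V/def2-TZVP on geometries from B3LYP-D3(BJ)/def2-SVP in the gas phase, with each barrier counted from the separated molecules, wherever nothing else is named.

We start from the bare electronic energy, and the calculation finds a barrier that comes to 7.6 kcal/mol above the separated molecules, in electronic energy at ωB97M-V/def2-TZVP//B3LYP-D3(BJ)/def2-SVP in the gas phase. Next on the board goes a barrier that comes to 8.3 kcal/mol above the separated molecules, in electronic energy with zero-point energy at ωB97M-V/def2-TZVP//B3LYP-D3(BJ)/def2-SVP in the gas phase. Beside it we write a barrier that comes to 8.1 kcal/mol above the separated molecules, in enthalpy at ωB97M-V/def2-TZVP//B3LYP-D3(BJ)/def2-SVP in the gas phase. Now we step over to free energy, and the board carries a barrier that comes to 20.9 kcal/mol above the separated molecules, in free energy (harmonic, 1 atm) at ωB97M-V/def2-TZVP//B3LYP-D3(BJ)/def2-SVP in the gas phase. For the same move at another level, going from electronic energy to free energy (harmonic, 1 atm) at B3LYP-D3(BJ)/def2-SVP in the gas phase raises the barrier, counted from the separated molecules, by 13.3 kcal/mol. The low modes get their own treatment, and with it we write a barrier that comes to 22.5 kcal/mol above the separated molecules, in free energy (low modes after Grimme, 1 atm) at ωB97M-V/def2-TZVP//B3LYP-D3(BJ)/def2-SVP in the gas phase.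

One more choice remains. The standard state of a free energy for dissolved molecules is the reference concentration, the same for every species, at which that free energy is quoted. Taking that reference, we arrive at a barrier that comes to 19.0 kcal/mol above the separated molecules, in free energy (harmonic, 1 M) at ωB97M-V/def2-TZVP//B3LYP-D3(BJ)/def2-SVP in the gas phase. With the low modes treated as before, we reach a barrier that comes to 20.6 kcal/mol above the separated molecules, in free energy (low modes after Grimme, 1 M) at ωB97M-V/def2-TZVP//B3LYP-D3(BJ)/def2-SVP in the gas phase.

Now we hold the geometries still and change the level alone. The barrier in electronic energy above the separated molecules in the gas phase, always with the saddle point and the minima on both sides as optimised at B3LYP-D3(BJ)/def2-SVP, comes to 3.1 kcal/mol at B3LYP-D3(BJ)/def2-SVP, 7.2 kcal/mol at M06-2X/6-311+G(d,p), 5.3 kcal/mol at PBE0-D3(BJ)/def2-TZVP and 7.6 kcal/mol at ωB97M-V/def2-TZVP. Set against the level that made the geometries, we note that from B3LYP-D3(BJ)/def2-SVP to M06-2X/6-311+G(d,p)//B3LYP-D3(BJ)/def2-SVP the barrier, counted from the separated molecules, rises by 4.1 kcal/mol; both barriers are in electronic energy in the gas phase. Likewise, from B3LYP-D3(BJ)/def2-SVP to PBE0-D3(BJ)/def2-TZVP//B3LYP-D3(BJ)/def2-SVP the barrier, counted from the separated molecules, rises by 2.2 kcal/mol; both barriers are in electronic energy in the gas phase.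

Where does the step lead, once the five-membered ring is closed? The path ends with a -68.8 kcal/mol reaction energy between the minima at the two ends of the path, in electronic energy at B3LYP-D3(BJ)/def2-SVP in the gas phase. The step shows a -74.4 kcal/mol reaction energy between the minima at the two ends of the path, in electronic energy at ωB97M-V/def2-TZVP//B3LYP-D3(BJ)/def2-SVP in the gas phase.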